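Look first at one member as drawn, `COC(=O)c1ccc([C:8](=[O:5])[N:3](C)[SiH3:7])cc1>>COC(=O)c1ccc(/[C:8]([O:5][SiH3:7])=[N:3]\C)cc1`, and read the neighbourhood of the reacting atoms. You see a nitrogen, N3, that carries a methyl group and a silyl group, whose silicon is Si7. N3 is joined to the carbonyl carbon C8, and the oxygen on C8 is O5. What else sits on C8? In this member, a benzene ring with an ester group para to C8.

What happens to these atoms? Compare the two sides of the arrow. The silyl group has moved from nitrogen to oxygen, so Si7-O5 forms and Si7-N3 breaks. As drawn, N3-C8 rises to a double bond and C8-O5 drops to a single bond. The methyl group stays on N3. All six members share this one step, with the same labels on the reacting atoms.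

What differs, then? The group on C8, and that group is bonded directly to a reacting atom. One member stands apart as drawn: in `C[N:3]([SiH3:7])[C:8](=[O:5])C(C)(C)C` the group on C8 is tert-butyl, a saturated carbon with three methyl groups, and there is no ring. The other five put a benzene ring on C8, and they differ in what that ring carries. Four have their substituent para to C8: a halogen each in 4-fluorophenyl and 4-chlorophenyl, and a second carbonyl group each in 4-acetylphenyl and 4-(methoxycarbonyl)phenyl. In 3-(trifluoromethyl)phenyl the substituent stands meta to C8.

Here is what you have to settle. How high is the barrier for each group? How wide is the spread? Does anything else change from member to member along with the barrier? And what do the two bonds to Si7 look like at the transition state?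

One convention before the first number: energies are given in electronic energy at ωB97M-V/def2-TZVP//B3LYP-D3(BJ)/def2-SVP in the gas phase, unless something else is named, and a barrier is counted from the reactant at its lowest located minimum.

Take the ester ring and the fluorine ring side by side: the barrier in electronic energy above the reactant at its lowest located minimum at ωB97M-V/def2-TZVP//B3LYP-D3(BJ)/def2-SVP in the gas phase for the 4-(methoxycarbonyl)phenyl member, 10.4 kcal/mol, and that for the 4-fluorophenyl member, 9.8 kcal/mol, are about the same. Now put tert-butyl beside the chlorine ring: the barrier in electronic energy above the reactant at its lowest located minimum at ωB97M-V/def2-TZVP//B3LYP-D3(BJ)/def2-SVP in the gas phase for the tert-butyl member, 8.9 kcal/mol, is lower than that for the 4-chlorophenyl member, 10.0 kcal/mol. The remaining pair is the meta-substituted ring and the ring with the acetyl group: the barrier in electronic energy above the reactant at its lowest located minimum at ωB97M-V/def2-TZVP//B3LYP-D3(BJ)/def2-SVP in the gas phase for the 3-(trifluoromethyl)phenyl member, 10.5 kcal/mol, and that for the 4-acetylphenyl member, 10.3 kcal/mol, are about the same.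

How wide is the spread? The calculation gives a range of 1.6 kcal/mol between the lowest and the highest value of the barrier in electronic energy above the reactant at its lowest located minimum at ωB97M-V/def2-TZVP//B3LYP-D3(BJ)/def2-SVP in the gas phase in the series. Beside it stands a range of 1.1 kcal/mol between the lowest and the highest value of the barrier in electronic energy above the reactant at its lowest located minimum at B3LYP-D3(BJ)/def2-SVP in the gas phase in the series.

Now take one other quantity at a time. What separates the two sides of the arrow? Begin with tert-butyl, where you find a reaction energy for the tert-butyl member of 4.1 kcal/mol in electronic energy between the separate, relaxed molecules of the two sides at ωB97M-V/def2-TZVP//B3LYP-D3(BJ)/def2-SVP in the gas phase. The halogen rings carry a reaction energy for the 4-fluorophenyl member of 3.1 kcal/mol in electronic energy between the separate, relaxed molecules of the two sides at ωB97M-V/def2-TZVP//B3LYP-D3(BJ)/def2-SVP in the gas phase and a reaction energy for the 4-chlorophenyl member of 3.1 kcal/mol in electronic energy between the separate, relaxed molecules of the two sides at ωB97M-V/def2-TZVP//B3LYP-D3(BJ)/def2-SVP in the gas phase. The rings with a second carbonyl group carry a reaction energy for the 4-acetylphenyl member of 3.1 kcal/mol in electronic energy between the separate, relaxed molecules of the two sides at ωB97M-V/def2-TZVP//B3LYP-D3(BJ)/def2-SVP in the gas phase and a reaction energy for the 4-(methoxycarbonyl)phenyl member of 3.0 kcal/mol in electronic energy between the separate, relaxed molecules of the two sides at ωB97M-V/def2-TZVP//B3LYP-D3(BJ)/def2-SVP in the gas phase. Beside them stands a reaction energy for the 3-(trifluoromethyl)phenyl member of 3.1 kcal/mol in electronic energy between the separate, relaxed molecules of the two sides at ωB97M-V/def2-TZVP//B3LYP-D3(BJ)/def2-SVP in the gas phase.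

Next, the saddle point itself. One term needs fixing here: by bond order is meant the Wiberg bond order in the IAO basis, at B3LYP-D3(BJ)/def2-SVP. In the calculation, the transition state is central in all six members.

What are the distances around the moving silicon? You read Si7-O5 at 1.91 Å and Si7-N3 at 2.01 Å at the transition state of the tert-butyl member, then Si7-O5 at 1.92 Å and Si7-N3 at 2.01 Å at the transition state of the 4-chlorophenyl member and Si7-O5 at 1.92 Å and Si7-N3 at 2.02 Å at the transition state of the 3-(trifluoromethyl)phenyl member. For the remaining three you have Si7-O5 at 1.92 Å and Si7-N3 at 2.01 Å at the transition state of the 4-acetylphenyl member, Si7-O5 at 1.92 Å and Si7-N3 at 2.01 Å at the transition state of the 4-(methoxycarbonyl)phenyl member and Si7-O5 at 1.92 Å and Si7-N3 at 2.01 Å at the transition state of the 4-fluorophenyl member.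

How far has each bond to Si7 come? Start again with tert-butyl: Si7-O5 has made 59% of its change in bond order at the transition state of the tert-butyl member, and Si7-N3 has made 47% of its change in bond order. Turn to a halogen ring: Si7-O5 has made 60% of its change in bond order at the transition state of the 4-chlorophenyl member, and Si7-N3 has made 46% of its change in bond order. Finish with a ring that has a second carbonyl group: Si7-O5 has made 59% of its change in bond order at the transition state of the 4-acetylphenyl member, and Si7-N3 has made 46% of its change in bond order.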